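I start at the reactant end of the path, with a four-membered ring. The step as drawn is `CO[C:9]1=[N:4][C@H:1](C(C)(C)C)[CH2:5]1>>CO[C:9](/[N:4]=[CH:1]/C(C)(C)C)=[CH2:5]`. As drawn, from left to right, this step is a four-electron ring opening of a 1-azetine.

I read the left side atom by atom. The ring runs C9, N4, C1, C5 and back to C9. C9 carries the methoxy group and a double bond to N4. C1 carries the tert-butyl group and one hydrogen. C5 is a methylene group between C1 and C9.

Now the right side. The ring is gone. C1 and C5 are the two ends of an open chain. C1 holds its tert-butyl group and its hydrogen, and it is double-bonded to N4. N4 is joined to C9 by a single bond. C9 keeps the methoxy group and is double-bonded to C5, a terminal methylene group. N4 has the same two neighbours on both sides, C9 and C1. C9 has the same three neighbours on both sides: the methoxy oxygen, N4 and C5.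

I commit to the list of changes. C5-C1 breaks. C5-C9 rises to a double bond. N4-C1 rises to a double bond. C9-N4 drops to a single bond. One bond breaks and no new bond forms. Four bonds change in all.

Three things are open for me. How high is the barrier along this path, where does the top lie, and does the path pause on the way?

For the energies, the level is B3LYP-D3(BJ)/def2-SVP in the gas phase and the energies are given in electronic energy, unless something else is named; a barrier is counted from the minimum at the reactant end of the path. For the bonds, the bond orders are of Wiberg's kind, in the IAO basis and the charges are IAO charges.

I watch C5-C1, the bond that breaks. At 5% of the stretch of the path in which the bonds change the electronic energy at B3LYP-D3(BJ)/def2-SVP in the gas phase is 16.9 kcal/mol above the minimum at the reactant end of the path, with C5-C1 at 1.79 Å (bond order 0.91).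

I go on to the top of the climb. Where does the transition state lie? The transition state lies at 41% of the stretch of the path in which the bonds change. Judged by how far the bond changes have come, the transition state is central. Where does C5-C1 reach the middle of its change? C5-C1 reaches half of its change at 42% of the stretch of the path in which the bonds change.

How high is the barrier? The calculation gives a barrier of 33.8 kcal/mol in electronic energy above the minimum at the reactant end of the path at B3LYP-D3(BJ)/def2-SVP in the gas phase. Beside it stands a barrier of 37.5 kcal/mol in electronic energy above the minimum at the reactant end of the path at ωB97M-V/def2-TZVP//B3LYP-D3(BJ)/def2-SVP in the gas phase.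

Does the path break into stages? The path runs in one stage.

I return to C5-C1. At 100% of the stretch of the path in which the bonds change the electronic energy at B3LYP-D3(BJ)/def2-SVP in the gas phase is 16.2 kcal/mol above the minimum at the reactant end of the path, with C5-C1 at 2.63 Å (bond order 0.13).

The point at 100% of that stretch is not the path's end: its energy stands 13.7 kcal/mol above the minimum at the product end of the path. This step carries a reaction energy of 2.5 kcal/mol in electronic energy between the minima at the two ends of the path at B3LYP-D3(BJ)/def2-SVP in the gas phase.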